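Reacting atoms and what sits on them, from the drawing `CO[C:7]1=[CH:9][C@H:10]2[C:1](=O)[O:2][C@@H:5]1[C:4](C)=[C:6]2C(F)(F)F>>CO[c:7]1[cH:9][cH:10][c:6](C(F)(F)F)[c:4](C)[cH:5]1.O=[C:1]=[O:2]`: C10 carries one hydrogen, the carbonyl carbon C1, the ring carbon C9 and C6, which bears the trifluoromethyl group; C5 carries one hydrogen, the ring oxygen O2, C7, which bears the methoxy group, and C4, which bears the methyl group.

The step drawn here, read from left to right, is a retro-Diels-Alder loss of carbon dioxide from the bicyclic adduct of a 2-pyrone and an alkyne.

C10 and C5 are the bridgeheads of the adduct, and three bridges of two atoms each join them: C9 and C7 with a double bond between them, C6 and C4 with a double bond between them, and C1 and O2, where C1 also has its carbonyl oxygen. Two bonds break, C10-C1 and C5-O2, one at each bridgehead. No pair of atoms unbonded on the left is bonded on the right, so the product side has no new connection, just changed bond orders. C1 and O2 leave with the carbonyl oxygen as carbon dioxide, `O=[C:1]=[O:2]`, in which C1-O2 rises to a double bond. The other product, `CO[c:7]1[cH:9][cH:10][c:6](C(F)(F)F)[c:4](C)[cH:5]1`, is a benzene ring built from C7, C9, C10, C6, C4 and C5, in that order. C10-C9, C10-C6, C7-C5 and C5-C4, each single in the adduct, gain double-bond character in that ring, and C9-C7 and C6-C4, each double in the adduct, become benzene ring bonds. In the ring, C7 and C6 stand para to each other, and C4 lies ortho to C6.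

Reaction energies are differences between the separate, relaxed molecules of the two sides; the geometries come from B3LYP-D3(BJ)/def2-SVP and stay the same at both levels; all energies are electronic energies in the gas phase. For this step the calculation gives a reaction energy of -45.9 kcal/mol at B3LYP-D3(BJ)/def2-SVP and of -42.4 kcal/mol at ωB97M-V/def2-TZVP; the shift is +3.5 kcal/mol. In this class, with 367 steps counted, shifts run from +3.0 kcal/mol to +4.4 kcal/mol in eight cases of ten, with a median of +3.6 kcal/mol; among those counted, this step lies inside that span. On a further step of the class, the reaction energy at ωB97M-V/def2-TZVP is estimated as the one at B3LYP-D3(BJ)/def2-SVP plus 3.6 kcal/mol, usually to within 0.8 kcal/mol, that span's farthest reach from its median; the margin is on the shift between the two levels alone, not on how accurate either level is. Worked on this step, -45.9 kcal/mol plus 3.6 kcal/mol makes -42.3 kcal/mol; the calculation at ωB97M-V/def2-TZVP has -42.4 kcal/mol; the difference, 0.1 kcal/mol, is inside the margin.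

How often such an estimate holds was counted on some computed cases of the class; for further cases it may hold less often.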